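Exam question: what does this step do, bond by bond, and how high is its barrier: `C[S@:5]([CH2:7][CH3:6])=[N:2]S(=O)(=O)c1ccccc1>>[CH2:6]=[CH2:7].C[S:5][NH:2]S(=O)(=O)c1ccccc1`?

Answer: S5 carries a methyl group, the ethyl carbon C7 and a double bond to N2. N2 in turn bears a phenylsulfonyl group. C6 is the methyl end of the ethyl group and carries H6. As drawn, H6-N2 forms, H6-C6 breaks and C7-S5 breaks, while C6-C7 rises to a double bond and S5-N2 drops to a single bond.

As drawn, from left to right, this step is a syn elimination of a sulfilimine over five centres, the nitrogen taking the beta hydrogen, giving an alkene and a sulfenamide.

From these structures one would expect N2 to act as an internal base and take H6. The forecaster reasoned that S5, C7, C6, H6 and N2 would form one cyclic array, and it expected a single stage with no intermediate. The forecaster judged H6 an ordinary, unactivated hydrogen, and it expected a barrier in the range typical of unassisted cyclic eliminations. The sulfonyl group on N2 should lower the basicity of that nitrogen somewhat, and it should also stabilise the negative charge developing there. The forecaster assumed that breaking C7-S5 would be the costlier motion, and it expected H6-N2 to change before C7-S5. The forecaster expected a central transition state with both bonds partially changed.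

Now the path itself. Unless something else is named, an energy here is an electronic energy at B3LYP-D3(BJ)/def2-SVP in the gas phase, and a barrier is counted from the minimum at the reactant end of the path. By bond order is meant the Wiberg bond order in the IAO basis. The blind forecast that the path would run in one stage holds: the path runs in one stage.

Where does the transition state lie? The transition state comes at 52% of the stretch of the path in which the bonds change. The blind forecast that the transition state would be central holds: judged by how far the bond changes have come at the transition state, 45% on average (under 40% early, over 60% late), the transition state is central; the per cent of the stretch says where it lies on the way, which is another measure. At the saddle point, look at H6 and at C7-S5: at 52% of the stretch of the path in which the bonds change the electronic energy at B3LYP-D3(BJ)/def2-SVP in the gas phase is 21.9 kcal/mol above the minimum at the reactant end of the path, with H6-N2 at 1.43 Å (bond order 0.35), H6-C6 at 1.28 Å (0.54), C7-S5 at 2.40 Å (0.45).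

How high is the climb? The calculation gives a barrier of 34.2 kcal/mol in electronic energy above the minimum at the reactant end of the path at ωB97M-V/def2-TZVP//B3LYP-D3(BJ)/def2-SVP in the gas phase. Beside it stands a barrier of 21.9 kcal/mol in electronic energy above the minimum at the reactant end of the path at B3LYP-D3(BJ)/def2-SVP in the gas phase. The blind forecast of 29.0 kcal/mol for the barrier in electronic energy above the minimum at the reactant end of the path at B3LYP-D3(BJ)/def2-SVP in the gas phase came out 7.1 kcal/mol too high.

Do the bonds change together or one after the other? Along the path H6-C6 and H6-N2 change together. Bond by bond, H6-N2 is half changed at 54% of the stretch of the path in which the bonds change, H6-C6 is half changed at 53% of that stretch and C7-S5 is half changed at 51% of that stretch. The blind forecast that H6-N2 would change before C7-S5 along the path stays open: the calculation does not settle it.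

The three bonds H6-N2, H6-C6 and C7-S5 can then be read once more: at 99% of the stretch of the path in which the bonds change the electronic energy at B3LYP-D3(BJ)/def2-SVP in the gas phase is 1.8 kcal/mol below the minimum at the reactant end of the path, with H6-N2 at 1.03 Å (bond order 0.83), H6-C6 at 2.00 Å (0.05), C7-S5 at 2.85 Å (0.06).

The point at 99% of that stretch is not the path's end: its energy stands 5.4 kcal/mol above the minimum at the product end of the path. The step has a -7.2 kcal/mol reaction energy in electronic energy between the minima at the two ends of the path at B3LYP-D3(BJ)/def2-SVP in the gas phase. A basis as small as def2-SVP describes oxidised sulfur poorly. On the same geometries the more reliable ωB97M-V/def2-TZVP gives this step a reaction energy of +1.9 kcal/mol.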